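Bonds to make and break, labels straight off the drawing: `COC(=O)[c:3]1[n:9][cH:6][cH:8][n:4][n:11]1.C[C:2](C(F)(F)F)=[CH2:10]>>COC(=O)[C@@:3]12[N:9]=[CH:6][C@@H:8]([N:4]=[N:11]1)[CH2:10][C@:2]2(C)C(F)(F)F`. The step drawn here, read from left to right, is a Diels-Alder reaction of an azine with an alkene or allene.

Note to self, the new bonds are C3-C2 and C8-C10, two bonds form, and no pair of bonded atoms comes apart outright. The changes elsewhere are changes of bond order. C2-C10 drops to a single bond. In the azine ring, C3-N11, N4-C8, C3-N9 and C6-C8 each drop to a single bond, and N11-N4 and N9-C6 each rise to a double bond.

Left side, two molecules. The azine is a six-membered ring running C3, N9, C6, C8, N4, N11 and back to C3: three carbons, three nitrogens, with a methyl ester on C3 and one hydrogen on C8. C3 and C8 stand opposite each other, two ring atoms between them on either side. The alkene is an open chain: C10 is a methylene end with two hydrogens, and C2 bears a methyl group and a trifluoromethyl group.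

Right side, one molecule, a bicycle. The ester carbon C3 is now bonded to the carbon with the methyl and trifluoromethyl groups, and the hydrogen-bearing C8 to the methylene end. C3 and C8 are its bridgeheads, linked by three bridges of two atoms each: N9 and C6, N11 and N4, C2 and C10. The product drawing gives C3, C8 and C2 each a defined configuration.

In this class two molecules become one; both reaction energies are differences between the separate, relaxed molecules of the two sides, product side less reactant side; geometries, harmonic frequencies and energies are all computed at B3LYP-D3(BJ)/def2-SVP in the gas phase. This step has an electronic reaction energy of -14.5 kcal/mol; with zero-point energy it stands at -10.9 kcal/mol: a correction of +3.6 kcal/mol. Every vibration keeps some energy even at absolute zero, its zero-point energy; two molecules end as one, so free motion has turned into further vibrations, and the product side holds more zero-point energy. Whatever the class, over 22,029 computed steps in which two molecules become one, the largest with 28 non-hydrogen atoms, the corrections have their median at +4.5 kcal/mol; +3.4 kcal/mol to +5.6 kcal/mol holds four in five; where no class is known, add 4.5 kcal/mol to the electronic reaction energy and keep a margin of 1.1 kcal/mol. That count is mostly of cycloadditions, though, and a whole class of any kind can lie outside its margin. Narrowed to this class (586 counted steps) the median correction is +4.1 kcal/mol and four in five fall between +3.6 kcal/mol and +4.6 kcal/mol; this step's own correction lies at the lower end of that range. The reaction energy with zero-point energy of a further step of this class is estimated by its electronic reaction energy plus 4.1 kcal/mol, the margin being 0.5 kcal/mol, that range's farthest reach from its median; it is the correction's spread that the margin measures: how accurate the reaction energy is at this level is another matter. This step by the coarser rule: -10.0 kcal/mol, against -10.9 kcal/mol from the calculation, a gap of 0.9 kcal/mol, inside that rule's margin of 1.1 kcal/mol. With the class's median instead, -14.5 kcal/mol plus 4.1 kcal/mol makes -10.4 kcal/mol, 0.5 kcal/mol away from the computed -10.9 kcal/mol, inside the class's margin of 0.5 kcal/mol; here the class's rule comes nearer.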